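`C[CH:7]=[C:6]=O.FC(F)(F)C=[C:3]=[O:5]`

Two bonds have to be made between these two ketenes, and none has to be broken. C7-C3 forms, running from the terminal carbon of methylketene to the central carbon of trifluoromethylketene. C6-O5 forms, running from the central carbon of methylketene to the oxygen of trifluoromethylketene. In the same step C7-C6 drops to a single bond and C3-O5 drops to a single bond.

Methylketene is `C[CH:7]=[C:6]=O`. Its C7 carries a methyl group and a hydrogen and is double-bonded to C6, and C6 carries an unlabelled oxygen. Trifluoromethylketene is `FC(F)(F)C=[C:3]=[O:5]`. Here C3 is the central carbon, double-bonded to O5 on one side and on the other to an unlabelled carbon that carries a hydrogen and the trifluoromethyl group. The methyl group stands directly on a reacting atom, and the trifluoromethyl group stands one carbon away from the reacting atom C3. Neither molecule holds a ring.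

The product is `C[C@@H:7]1[C:6](=O)[O:5]/[C:3]1=C/C(F)(F)F`. It holds a four-membered ring of three carbons and one oxygen. Read round the ring, the atoms come in the order C7, C6, O5, C3. It draws C7 and C6 from methylketene, and C3 and O5 from trifluoromethylketene. The methyl group ends up on the ring at C7, beside a hydrogen, and C7 is a stereocentre as drawn. The oxygen of methylketene stays on C6 as a carbonyl oxygen outside the ring. O5 is the ring oxygen, set between C6 and C3. The trifluoromethyl group ends up outside the ring, on the unlabelled carbon, which keeps its hydrogen and stays double-bonded to C3.

A card of this reaction's class is counted over 35 reactions that we have computed ourselves, each with a path that joins its two ends; each is, as drawn, a [2+2] cycloaddition of two ketenes to a 4-alkylidene beta-lactone (the diketene type); all of them pair two monosubstituted ketenes, lie outside the larger kinds of varied group among these, and have 11 to 14 non-hydrogen atoms in all. At ωB97M-V/def2-TZVP//B3LYP-D3(BJ)/def2-SVP in the gas phase, all energies are electronic; a barrier counts from the separated molecules. Eight of ten barriers of the card lie between 11.2 kcal/mol and 25.5 kcal/mol; the median is 18.5 kcal/mol. The card's test on itself: each member is left out in turn and given the median of the others; the mean absolute error is 4.8 kcal/mol, and 26% of the estimates lie within two kcal/mol. The card's estimate for this reaction, made without it, comes to 18.9 kcal/mol. Computed for this reaction itself, the barrier is 11.0 kcal/mol. That lies under the lower end of the span of the card's middle eight tenths. The estimate came out 7.9 kcal/mol too high, a miss larger than the card's mean error of 4.8 kcal/mol. At the saddle point, C7-C3 measures 1.63 Å to 1.89 Å in eight of ten of the card's reactions, 1.72 Å by the card's estimate and 1.64 Å in the calculation; C6-O5 measures 2.35 Å to 2.48 Å in eight of ten of the card's reactions, 2.41 Å by the card's estimate and 2.39 Å in the calculation. The saddle point is central, judged by how far the bond changes have come.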